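In `C/[N:6]=[CH:8]/[CH:1]=[C:2](C)C`, two methyl groups sit on C2, a third methyl group sits on N6, and C8 and C1, the atoms between them, carry one hydrogen each. This step takes that molecule to `C[N:6]1[C:2](C)(C)[CH:1]=[CH:8]1`. The steps of its class are taken from two public data sets and computed anew: those in which the same pattern of bonds between the same elements forms, breaks and changes in order.

The reactant is an open chain with N6, C8, C1 and C2 in a row. It is an imine at one end, with a double bond at C8-N6, and it carries a carbon-carbon double bond at the other end, at C2-C1; the single bond C8-C1 joins the two. N6 has two neighbours, its methyl carbon and C8. C2 has three carbon neighbours, its two methyl carbons and C1, and carries no hydrogen. The two ends of the chain, N6 and C2, share no bond in the reactant. Both structures are neutral, with no formal charge on any atom, and they hold the same atoms, so the step is an isomerisation of one molecule: no partner comes in and nothing leaves.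

One bond forms in this step: C2-N6, between the two ends of the chain. None breaks. C2-C1 drops to a single bond, C8-N6 drops to a single bond, and C8-C1 rises to a double bond. Each hydrogen stays on its carbon, and the three methyl groups stay on their atoms. At the saddle point the reacting atoms form a ring of four atoms.

What is new in the product is a four-membered ring of one nitrogen and three carbons, with its one double bond at C8-C1. N6 now bears three bonds, to its methyl group, to C8 and to C2, and C2 is now a ring carbon bearing two methyl groups beside N6.

The geometries come from B3LYP-D3(BJ)/def2-SVP; the barriers, electronic energies in the gas phase, count from the minimum at the reactant end of the path. 48.6 kcal/mol at B3LYP/def2-SVP, 47.2 kcal/mol at B3LYP-D3(BJ)/def2-SVP: this step's barrier moves by -1.4 kcal/mol between the two. For that change the class's median is -0.1 kcal/mol over 261 steps computed alike; eight of ten lie between -0.7 kcal/mol and +0.4 kcal/mol; this step lies under the lower end of that span. A small median move, -0.1 kcal/mol: what counts on a next step of this class computed alike is the allowance, 0.6 kcal/mol around the barrier at B3LYP/def2-SVP with the median added: it held in eight of ten or more of these steps. For this step the sum did not come within the allowance: 48.5 kcal/mol, 1.3 kcal/mol from its barrier at B3LYP-D3(BJ)/def2-SVP; without the median added the miss is 1.4 kcal/mol; this step is one of the 261 steps counted.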